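`C[CH2:9][OH:7].C[C@@H](c1ccoc1)[CH:6]=[O:3]`

Notes on this step, for later use. C9 carries a methyl group, the hydroxyl oxygen O7 and the hydrogen H9, and H7 sits on O7. C6 is an aldehyde carbon, double-bonded to O3, and its neighbour is a carbon bearing a methyl group and a furan ring. As drawn: `C[CH2:9][OH:7].C[C@@H](c1ccoc1)[CH:6]=[O:3]>>C[CH:9]=[O:7].C[C@@H](c1ccoc1)[CH2:6][OH:3]`. As drawn, from left to right, this step is an uncatalysed transfer of two hydrogens from an alcohol to a carbonyl group.

Reading the two sides against each other, H9 moves from C9 to C6 and H7 moves from O7 to O3. So H9-C6 and H7-O3 form, while H9-C9 and O7-H7 break. C9-O7 rises to a double bond and C6-O3 drops to a single bond.

From the structures one would expect both hydrogens to travel within a single cyclic arrangement, with all its atoms partly bonded at once, so the path should run in one stage through one transition state. The forecaster reasoned that the hydride-like motion of H9 would be the costly part, with no metal or acid to polarise the carbonyl group; it guessed the height of the barrier from that cost. The forecaster argued that H7 would only have to pass between two oxygens already in contact in the complex, so O7-H7 should change before H9-C9. The forecaster judged that the two sides would be the same kind of species and nearly level in energy, so the transition state should be central.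

Unless something else is named, an energy here is an electronic energy at B3LYP-D3(BJ)/def2-SVP in the gas phase and a barrier is counted from the complex of the two partners. Bond orders are Wiberg bond orders in the IAO basis.

Keep an eye on H9 and H7: 4% into the stretch of the path in which the bonds change, the electronic energy at B3LYP-D3(BJ)/def2-SVP in the gas phase stands at 13.5 kcal/mol above the complex of the two partners; H9-C6 is 1.83 Å long (bond order 0.07), H7-O3 is 1.66 Å long (0.10), H9-C9 is 1.11 Å long (0.87), O7-H7 is 0.98 Å long (0.77).

Where does the transition state lie? The transition state lies at 51% of the stretch of the path in which the bonds change. The blind forecast that the transition state would be central holds: early or late is judged here by the bond orders: on average the four forming and breaking bonds have come 49% of their way at the transition state (early under 40%, late over 60%), which makes it central; the place on the way, in per cent of the stretch, is a second measure.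

And do the bonds at H9 change together with those at H7, or one after the other? H9-C9 reaches half of its change at 50% of the stretch of the path in which the bonds change, and O7-H7 reaches half of its change at 52% of that stretch. As to the sequence, the blind forecast that O7-H7 would change before H9-C9 along the path stays open: the calculation does not settle it. H9-C6, H7-O3, H9-C9 and O7-H7 are about equally far along at the transition state. The blind forecast that the path would run in one stage holds: the path has a single stage.

How high does the path go? The calculation gives a 34.1 kcal/mol barrier at ωB97M-V/def2-TZVP//B3LYP-D3(BJ)/def2-SVP in the gas phase, in electronic energy, above the complex of the two partners. Beside it stands a 30.4 kcal/mol barrier at B3LYP-D3(BJ)/def2-SVP in the gas phase, in electronic energy, above the complex of the two partners. The blind forecast of 38.0 kcal/mol for the barrier in electronic energy above the complex of the two partners at B3LYP-D3(BJ)/def2-SVP in the gas phase came out 7.6 kcal/mol too high.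

Now H9-C9 and O7-H7, the two breaking bonds: 96% into the stretch of the path in which the bonds change, the electronic energy at B3LYP-D3(BJ)/def2-SVP in the gas phase stands at 12.1 kcal/mol above the complex of the two partners; H9-C6 is 1.11 Å long (bond order 0.88), H7-O3 is 0.98 Å long (0.76), H9-C9 is 1.84 Å long (0.06), O7-H7 is 1.62 Å long (0.11). The point at 96% of that stretch is not the path's end: its energy stands 12.6 kcal/mol above the minimum at the product end of the path. Last comes a -0.5 kcal/mol reaction energy at B3LYP-D3(BJ)/def2-SVP in the gas phase, in electronic energy, between the minima at the two ends of the path.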